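Let us start with what the board shows, the two partners `C1CC1[N+:1](=[CH2:7])[O-:4]` and `C1COC(C[C:5]#[CH:9])O1`. In the first one, a nitrone, N1 bears the cyclopropyl ring and the positive formal charge. O4 is bonded to N1 and bears the negative formal charge, and C7 is a methylene end with two hydrogens and no other group. In the second one, C9 is the terminal alkyne carbon with its one hydrogen. C5 is the substituted alkyne carbon, and its substituent is a methylene that leads on to a five-membered ring with two oxygens, a cyclic acetal. The acetal carbon stands two bonds from C5, and the two ring oxygens stand three bonds from it.

The three atoms C7, N1 and O4 have to meet the two atoms C5 and C9, and we can draw that in two ways. On the path we call substituted carbon at carbon, C7-C5 forms and O4-C9 forms: `C1CC1[N+:1](=[CH2:7])[O-:4].C1COC(C[C:5]#[CH:9])O1>>C1COC(C[C:5]2=[CH:9][O:4][N:1](C3CC3)[CH2:7]2)O1`. On the path we call substituted carbon at oxygen, C7-C9 forms and O4-C5 forms: `C1CC1[N+:1](=[CH2:7])[O-:4].C1COC(C[C:5]#[CH:9])O1>>C1COC(C[C:5]2=[CH:9][CH2:7][N:1](C3CC3)[O:4]2)O1`. Each way closes a ring of five atoms from N1, O4, C5, C9 and C7, and in both products C7-N1 drops to a single bond and C5-C9 drops to a double bond. The two paths use the same atoms and differ only in which end of the three-atom unit meets which alkyne carbon.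

What would one expect from these drawings alone? The forecaster judged that the acetal would act as an ordinary alkyl substituent on the alkyne. The forecaster reasoned that this chain would raise the coefficient of C9 in the orbital that matters. The forecaster expected that C7 would carry the larger coefficient of its own unit and would bond to C9. That should leave O4 to close onto C5. The forecaster reasoned that the chain should stand better beside the forming carbon-oxygen bond than beside the forming carbon-carbon bond. The forecaster expected that the substituted carbon at oxygen path would have the lower barrier, and it guessed a value for the gap between the two paths.

Unless the sentence names something else, read every energy as electronic energy at ωB97M-V/def2-TZVP on geometries from B3LYP-D3(BJ)/def2-SVP in the gas phase and every barrier as measured from the separated molecules. Now the two barriers. The blind forecast that the substituted carbon at oxygen path would have the lower barrier holds: the barrier in electronic energy above the separated molecules at ωB97M-V/def2-TZVP//B3LYP-D3(BJ)/def2-SVP in the gas phase on the substituted carbon at carbon path, 14.0 kcal/mol, is higher than that on the substituted carbon at oxygen path, 12.2 kcal/mol. The blind forecast of 2.0 kcal/mol for the gap by which the substituted carbon at oxygen path would lie below the other, both barriers taken in electronic energy above the separated molecules at ωB97M-V/def2-TZVP//B3LYP-D3(BJ)/def2-SVP in the gas phase, came out 0.2 kcal/mol too large, which counts as a hit. In the calculation, the barrier in electronic energy above the separated molecules at ωB97M-V/def2-TZVP//B3LYP-D3(BJ)/def2-SVP in the gas phase of the substituted carbon at oxygen path lies 1.8 kcal/mol below that of the substituted carbon at carbon path, and the substituted carbon at oxygen path is favoured over the substituted carbon at carbon path, of the paths computed.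

With those heights on the board, we go to the saddle points and ask what each one looks like. The reacting atoms form a ring of five atoms at each transition state, and the two new bonds are the distances to read. One saddle point shows C7-C5 at 2.13 Å and O4-C9 at 2.13 Å at the transition state of the substituted carbon at carbon path. The other shows C7-C9 at 2.11 Å and O4-C5 at 2.24 Å at the transition state of the substituted carbon at oxygen path.

Bond orders are Wiberg bond orders in the IAO basis, at B3LYP-D3(BJ)/def2-SVP. With that settled, how far have the new bonds come at these two points? The mean share of their change in bond order that the two forming bonds have made at the transition state of the substituted carbon at carbon path, 34%, and that at the transition state of the substituted carbon at oxygen path, 32%, are about the same. The transition state is early in both paths.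

Next we look at the balance between the two new bonds on each path. The synchronicity at the transition state of the substituted carbon at oxygen path, 0.80, is smaller than that at the transition state of the substituted carbon at carbon path, 0.89.

Now the two ring products at the end of each path. The reaction energy in electronic energy between the separate, relaxed molecules of the two sides at ωB97M-V/def2-TZVP//B3LYP-D3(BJ)/def2-SVP in the gas phase on the substituted carbon at carbon path, -50.8 kcal/mol, is higher than that on the substituted carbon at oxygen path, -52.1 kcal/mol.

Last we return to the two saddle points, this time at the level behind the geometries. The barrier in electronic energy above the separated molecules at B3LYP-D3(BJ)/def2-SVP in the gas phase on the substituted carbon at oxygen path, 6.0 kcal/mol, is lower than that on the substituted carbon at carbon path, 8.6 kcal/mol.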